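Notes to self on the ring closure `C/[CH:8]=[CH:9]\[N:3]=[C:6](/C)O>>C[CH:8]1[CH:9]=[N:3][C:6]1(C)O`. Start with what sits where in `C/[CH:8]=[CH:9]\[N:3]=[C:6](/C)O`. The reacting chain has four atoms: C8, C9, N3, C6. C8 is an alkene carbon with one methyl group and one hydrogen. C9 is the other alkene carbon and is tied to N3. N3 is doubly bonded to C6, and C6 carries a methyl group and a hydroxyl group. In the product `CC1C=NC1(C)O` the two chain ends are joined, so the same four atoms make a four-membered ring.

Bond bookkeeping from the drawings. C6-C8 forms. C9-C8 drops to a single bond. C9-N3 rises to a double bond. C6-N3 drops to a single bond. The reacting atoms at the transition state form a ring of four atoms.

What would one guess from the structures alone? The forecaster reasoned that this is a four-electron electrocyclic closure of the chain, and it reasoned that such an event should pass through a single transition state with no intermediate. The forecaster thought that the hydroxyl group on C6 stabilizes the open chain by delocalization, and it thought that this would be given up once C6 is saturated. The forecaster argued that the small ring and the twisting of the chain ends would put the product above the reactant. The forecaster inferred that the chain ends would have to rotate and come close before the new bond pays anything back, so it expected a transition state that looks like the product. For the barrier, the forecaster reasoned that the opening of such a ring already costs something and that the closure would have to pay the reaction energy on top.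

Conventions for everything below: the level is B3LYP-D3(BJ)/def2-SVP in the gas phase and the energies are given in electronic energy, unless something else is named; a barrier is counted from the minimum at the reactant end of the path. Also, the bond orders are of Wiberg's kind, in the IAO basis.

Now along the path, watching the distance between the two chain ends. At the top of the profile, 48% into the stretch of the path in which the bonds change, the electronic energy at B3LYP-D3(BJ)/def2-SVP in the gas phase stands at 47.3 kcal/mol above the minimum at the reactant end of the path; C6-C8 is 2.14 Å long (bond order 0.46). That is the saddle point itself, and on its position: the blind forecast that the transition state would be late does not hold: judged by how far the bond changes have come, the transition state is central.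

Next thing to look at is the end of the stretch, where the ring should be recognizable as a ring. There, 97% into the stretch of the path in which the bonds change, the electronic energy at B3LYP-D3(BJ)/def2-SVP in the gas phase stands at 27.7 kcal/mol above the minimum at the reactant end of the path; C6-C8 is 1.70 Å long (bond order 0.86).

On the shape of the profile: the blind forecast that the path would run in one stage holds: the path runs in one stage.

Finally the height of the climb. The calculation gives a barrier of 47.3 kcal/mol in electronic energy above the minimum at the reactant end of the path at B3LYP-D3(BJ)/def2-SVP in the gas phase. A single-point check on the same geometries gives a barrier of 46.2 kcal/mol in electronic energy above the minimum at the reactant end of the path at ωB97M-V/def2-TZVP//B3LYP-D3(BJ)/def2-SVP in the gas phase. Against the path's own value, the blind forecast of 42.0 kcal/mol for the barrier in electronic energy above the minimum at the reactant end of the path at B3LYP-D3(BJ)/def2-SVP in the gas phase came out 5.3 kcal/mol too low.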